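Look at what hangs on the reacting atoms in `O=Cc1ccc(-[c:8]2[n:1][s:3][c:2](=O)[o:4]2)cc1>>O=Cc1ccc([C:8]#[N+:1][S-:3])cc1.O=[C:2]=[O:4]`: C8 carries a benzene ring with a formyl group at the para position, and C2 carries a carbonyl oxygen. The step drawn here, read from left to right, is a loss of carbon dioxide from a 1,3,4-oxathiazol-2-one to a nitrile sulfide. The left-hand side is one neutral molecule with two rings, a benzene ring joined by one bond to a five-membered ring. Inside the heterocycle, C8 is bonded to N1 and O4, S3 to N1 and C2, and C2 to O4. Two bonds break, C8-O4 and S3-C2, and these cuts split the heterocycle into two pieces. The right-hand side shows no bond between atoms that were unconnected on the left. One product is carbon dioxide, in which C2 holds O4 and the carbonyl oxygen; C2-O4 rises to a double bond. The other product is the nitrile sulfide, an open chain on the benzene ring. The ring carbon bears C8, a triple bond joins C8 to N1, and S3 sits at the end of the chain, bonded to N1 alone. That chain is drawn with a formal positive charge on N1 and a formal negative charge on S3. A reaction energy is the difference between the separate, relaxed molecules of the two sides; the comparison is of electronic energies in the gas phase; one set of geometries, optimised at B3LYP-D3(BJ)/def2-SVP, serves both levels. From B3LYP-D3(BJ)/def2-SVP to B3LYP-D3(BJ)/def2-TZVP this step's reaction energy goes from 14.3 kcal/mol to 11.4 kcal/mol: the reaction energy shifts by -2.9 kcal/mol. In this class, with 261 steps counted, shifts run from -3.2 kcal/mol to -2.2 kcal/mol in eight cases of ten, with a median of -2.9 kcal/mol; this step, one of those counted, lies inside that span. On a further step of the class, take 2.9 kcal/mol off the value at B3LYP-D3(BJ)/def2-SVP, and the result estimates that step's reaction energy at B3LYP-D3(BJ)/def2-TZVP, give or take 0.7 kcal/mol (how far that span reaches from its median); what the margin covers is the shift's spread among the counted steps, not the error of either level. On this step 14.3 kcal/mol less 2.9 kcal/mol gives 11.4 kcal/mol, which is the value computed at B3LYP-D3(BJ)/def2-TZVP to the tenth. B3LYP-D3(BJ)/def2-TZVP puts this step's reaction energy too low: on the same geometries ωB97M-V/def2-TZVP gives +22.3 kcal/mol.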